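On the left of `C/[N:5]=[CH:8]/[CH:1]=[C:7](/c1ccccc1Cl)[CH3:9]>>C[NH:5]/[CH:8]=[CH:1]\[C:7](c1ccccc1Cl)=[CH2:9]`, N5 carries a methyl group and a double bond to C8. C8 is joined to C1, and C1 is double-bonded to C7. C7 carries an ortho-chlorophenyl ring and the methyl carbon C9, which holds H9. On the right, the former H9 sits on N5, N5 still carries its methyl group, and C9 is a methylene end on C7.

The step drawn here, read from left to right, is a [1,5] sigmatropic shift of hydrogen from a methyl group, cis to the imine carbon and facing the lone pair of nitrogen, to the nitrogen of a 1-azadiene, giving a dienamine.

Read off the drawing, H9-N5 forms and H9-C9 breaks. C9-C7 rises to a double bond, C1-C8 rises to a double bond, C7-C1 drops to a single bond, and C8-N5 drops to a single bond.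

The forecaster reasoned that the carbon-hydrogen bond of the methyl group would be strong and that nothing would activate it, a mistaken premise, since that bond is allylic and so is activated. It thought the aryl ring on C7 would be twisted by its chlorine and would add little. It thought that nitrogen at the receiving end would lower the barrier only a little. The forecaster concluded that the barrier would get little relief from these groups. It expected a near-even energy balance, and it reasoned that this would keep the transition state in the middle of the path. The forecaster reasoned that one cyclic transition state would tie the two changes at H9 to each other, so that neither bond should lead. It expected one smooth stage through a single saddle.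

What follows is electronic energy at B3LYP-D3(BJ)/def2-SVP in the gas phase, with each barrier counted from the minimum at the reactant end of the path, wherever nothing else is named. The bond orders are of Wiberg's kind, in the IAO basis.

The atom to watch is H9, with C9 and N5 on either side of it: once 8% of the stretch of the path in which the bonds change lies behind, the electronic energy at B3LYP-D3(BJ)/def2-SVP in the gas phase has come to 9.9 kcal/mol above the minimum at the reactant end of the path; H9-N5 measures 1.86 Å (bond order 0.07), H9-C9 measures 1.10 Å (0.87).

Where does the transition state lie? The transition state is reached at 46% of the stretch of the path in which the bonds change. The blind forecast that the transition state would be central holds: at the transition state the two forming and breaking bonds stand, on average, at 52% of their change in bond order; under 40% counts as early and over 60% as late, so it is central; the per cent of the stretch measures something else, the place on the way.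

How high is that point? The calculation arrives at a barrier that comes to 28.4 kcal/mol above the minimum at the reactant end of the path, in electronic energy at ωB97M-V/def2-TZVP//B3LYP-D3(BJ)/def2-SVP in the gas phase. On the path itself the figure is a barrier that comes to 24.5 kcal/mol above the minimum at the reactant end of the path, in electronic energy at B3LYP-D3(BJ)/def2-SVP in the gas phase. The blind forecast of 33.0 kcal/mol for the barrier in electronic energy above the minimum at the reactant end of the path at B3LYP-D3(BJ)/def2-SVP in the gas phase proved 8.5 kcal/mol too high.

Do H9-N5 and H9-C9 change in step? H9-N5 reaches half of its change at 46% of the stretch of the path in which the bonds change, and H9-C9 reaches half of its change at 44% of that stretch. At the transition state, H9-C9 and H9-N5 are about equally far along. The blind forecast that the two bonds would change together along the path is left without a verdict here.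

As for the shape of the profile, the forecast that the path would run in one stage holds: the path runs in one stage.

Past the saddle, H9 is again the atom to watch: once 99% of the stretch of the path in which the bonds change lies behind, the electronic energy at B3LYP-D3(BJ)/def2-SVP in the gas phase has come to 8.7 kcal/mol above the minimum at the reactant end of the path; H9-N5 measures 1.02 Å (bond order 0.83), H9-C9 measures 1.94 Å (0.05).

At 99% of that stretch the path is not yet at its end: the energy there lies 7.0 kcal/mol above the minimum at the product end of the path. The step has a reaction energy of 1.7 kcal/mol between the minima at the two ends of the path, in electronic energy at B3LYP-D3(BJ)/def2-SVP in the gas phase.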